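`O=[c:1]1[o:3][c:2](-c2ccc(-c3cc(F)cc(F)c3)o2)[n:5][s:8]1>>O=[C:1]=[O:3].Fc1cc(F)cc(-c2ccc([C:2]#[N+:5][S-:8])o2)c1`

`CCc1ccc(-[c:2]2[n:5][s:8][c:1](=O)[o:3]2)o1>>CCc1ccc([C:2]#[N+:5][S-:8])o1.O=[C:1]=[O:3]`

Each of the two reactions drawn here, read from left to right, is a loss of carbon dioxide from a 1,3,4-oxathiazol-2-one to a nitrile sulfide.

The 3,5-difluorophenyl member and the ethyl member start from the same five-membered heterocycle, which carries a furan ring as its substituent. Going round the heterocycle, the carbonyl carbon C1 is bonded to the ring oxygen O3, O3 to C2, C2 to N5 and N5 to S8, and S8 closes the ring back to C1. C2 and N5 are joined by a double bond, and C1 bears the carbonyl oxygen outside the ring. C2 also holds the furan ring, through a furan carbon next to the furan oxygen. In both reactions two bonds break, C2-O3 and S8-C1, and no new bond forms between atoms that were apart. C1-O3 rises to a double bond. One product is carbon dioxide, made up of C1, O3 and the carbonyl oxygen. The other is the nitrile sulfide, in which C2-N5 is drawn as a triple bond, N5 has a formal positive charge, and S8 is a terminal atom with a formal negative charge. The one changed group stands on the furan carbon on the other side of the furan oxygen from the carbon that holds C2. The 3,5-difluorophenyl member has a benzene ring with two fluorine atoms at that position, and the ethyl member has a two-carbon chain. This group stands on no reacting atom and next to none, and the furan ring lies between it and C2.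

Which barrier is the lower is said only for gaps over 1.0 kcal/mol; electronic energy and the level B3LYP-D3(BJ)/def2-SVP apply to every barrier here; one set of geometries, from the gas phase, serves both media; a barrier means, for both members, the height above the reactant at its lowest located minimum. The 3,5-difluorophenyl member's barrier stands at 35.4 kcal/mol and the ethyl member's at 34.7 kcal/mol in the gas phase, a gap of 0.7 kcal/mol: too close to call. For the 3,5-difluorophenyl member the barrier in a conductor-like polarizable continuum model of toluene is 35.5 kcal/mol, for the ethyl member it is 34.4 kcal/mol: the ethyl member has the lower barrier, by 1.1 kcal/mol. Set against the gas phase, the conductor-like model of toluene moves the 3,5-difluorophenyl member's barrier by +0.1 kcal/mol and the ethyl member's by -0.3 kcal/mol: the gap (the ethyl member's barrier less the 3,5-difluorophenyl member's) goes from -0.7 kcal/mol to -1.1 kcal/mol and so moves by 0.4 kcal/mol. For the 189 pairs counted in this class, which 157 reactions make up, barriers move by 0.5 kcal/mol in the median, gaps by 0.3 kcal/mol, each taken without its sign; in eight of ten pairs the gap moves by 0.6 kcal/mol at most; taken over the 73 pairs whose gap is called in the gas phase: the same order in the conductor-like model of toluene in 63, the other order in none, too close to call in 10; this pair is one of those counted. When a further pair of the class is taken up, what the gap is in the gas phase serves as the estimate in the conductor-like model of toluene, and eight of ten stay within 0.6 kcal/mol of that; against a gap's 0.3 kcal/mol, a barrier's own median move is 0.5 kcal/mol: more, but not twice as much; these numbers are on the change of medium alone, not on how true the continuum model is. Worked on this pair: a move of 0.4 kcal/mol, within the allowance of 0.6 kcal/mol; in the gas phase the two are too close to call; in the conductor-like model of toluene the ethyl member has the lower barrier.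

How often such an estimate holds was counted on some computed cases of the class; for further cases it may hold less often.

B3LYP-D3(BJ)/def2-SVP puts the gas-phase barriers too low: on the same geometries ωB97M-V/def2-TZVP gives 43.9 kcal/mol for the 3,5-difluorophenyl member and 42.5 kcal/mol for the ethyl member.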